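Notes to self, reading the groups at the reacting atoms straight off the drawing: `N#C[C:3]1=[CH:6]C[CH:7]=[CH:2]1.FC(F)(F)[CH:9]=[O:1]>>N#C[C:3]1=[CH:2][C@H:7]2C[C@@H:6]1[C@H:9](C(F)(F)F)[O:1]2`.

The step drawn here, read from left to right, is a hetero-Diels-Alder reaction of a diene with a heterodienophile.

The diene `N#C[C:3]1=[CH:6]C[CH:7]=[CH:2]1` is a five-membered carbon ring with two double bonds, C6-C3 and C2-C7, joined through the single bond C3-C2. Its ends, C6 and C7, each carry one hydrogen and are linked through the ring's methylene carbon. The cyano group stands on C3, an inner diene carbon and the neighbour of C6, while the other inner carbon, C2, carries a hydrogen. The heterodienophile `[O:1]=[CH:9]C(F)(F)F` is an aldehyde: C9 is double-bonded to O1 and bears a hydrogen and the trifluoromethyl group.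

C6-C9 forms and C7-O1 forms, tying each diene end to one end of the carbonyl group. C9-O1 drops to a single bond, C6-C3 drops to a single bond, C2-C7 drops to a single bond, and C3-C2 rises to a double bond. The product `N#C[C:3]1=[CH:2][C@H:7]2C[C@@H:6]1[C@H:9](C(F)(F)F)[O:1]2` is bicyclic: its new ring contains O1 and is bridged by the methylene carbon. C6, C7 and C9 are now stereocentres, each with one hydrogen.

In this class two molecules meet at the saddle point; level, geometries and harmonic frequencies: B3LYP-D3(BJ)/def2-SVP, gas phase; both barriers count from the separated molecules.

To the electronic barrier is added the change in zero-point energy, the energy that a molecule's vibrations keep even at absolute zero.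

+2.2 kcal/mol: that is the correction of this step, whose barrier is 9.9 kcal/mol in electronic energy and 12.1 kcal/mol with zero-point energy.

The class is counted over 630 steps: their median correction is +2.0 kcal/mol, and four in five of them fall between +1.4 kcal/mol and +2.5 kcal/mol; the step told here lies inside that range.

An estimate for a further step of the class: its electronic barrier and 2.0 kcal/mol on top, give or take 0.6 kcal/mol; at least four counted steps in five bear that out.

The rule's answer for this step is 11.9 kcal/mol, the calculated barrier 12.1 kcal/mol; they part by 0.2 kcal/mol: inside the margin.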